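Notes to self on the four-centre addition case. The forecaster could see the two drawn structures, the list of bonds that change, and the kind of number that was asked for. It could see no energy, no distance and no bond order from the calculation. The whole reaction is `[H]/N=[N:7]\[O:5]C.N/[CH:8]=[CH:1]\N>>[H]/N=[N:7]\[CH:1](N)[CH:8](N)[O:5]C`. To fix the names, partner A is `N/[CH:8]=[CH:1]\N`, which bears C1 and C8, and partner B is `[H]/N=[N:7]\[O:5]C`, which bears O5 and N7.

What the drawings alone say: N7 is joined to O5 by a single bond in partner B, and O5 carries a methyl group. N7 is also doubly bonded to the outer nitrogen, which carries a hydrogen. In partner A, C1 and C8 are joined by a double bond, and each carbon holds an amino group. In the product N7 sits on C1 and O5 sits on C8. N7-C1 forms, O5-C8 forms, O5-N7 breaks, and C1-C8 drops to a single bond. The four reacting atoms make a four-membered ring at the transition state.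

Now the forecast. The forecaster reasoned that adding a single bond across a double bond through four centres should be costly, since it expected poor orbital overlap in such a ring. It thought the nitrogen-oxygen bond to be weak, and it expected the exchange of bonds to release energy. The forecaster argued that the two amino groups should make the alkene nucleophilic, and it pictured N7 as the electrophilic site with a methoxide-like leaving group. It expected charge to flow from the alkene into the diazene, and it expected this polar character to bring the barrier down. The forecaster held that the oxygen would drift away from N7 while its bond to C8 would still be long. The forecaster concluded that the nitrogen-oxygen bond should be about midway at the transition state, and it guessed a central transition state overall.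

On to the calculation, geometry before energy. The saddle point has N7-C1 at 2.01 Å and O5-C8 at 2.22 Å and O5-N7 at 1.96 Å at the transition state. For reference, the path starts from an O5-N7 distance of 1.40 Å at the reactant end of the path and arrives at an O5-C8 distance of 1.44 Å at the product end of the path. A convention for the next numbers: by bond order is meant the Wiberg bond order in the IAO basis, by charge the IAO charge, at B3LYP-D3(BJ)/def2-SVP. At the saddle point, O5-N7 stands at 60% of its change in bond order at the transition state, and O5-C8 stands at 20% of its change in bond order. For the carbon-nitrogen bond, N7-C1 stands at 47% of its change in bond order. As an overall figure, on average the three forming and breaking bonds stand at 42% of their change in bond order. On how the changes are spread out, along the path the bonds change in one stage. The calculation also gives a synchronicity of 0.74 at the transition state.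

Where does the charge go? The calculation finds that partner A has given up 0.40 e of charge at the transition state. The oxygen carries -0.29 e on O5 at the reactant end of the path and -0.54 e on O5 at the transition state. On the orbital side, the gap from the HOMO of partner A to the LUMO of partner B at B3LYP-D3(BJ)/def2-SVP, 3.8 eV, is smaller than the gap from the HOMO of partner B to the LUMO of partner A at B3LYP-D3(BJ)/def2-SVP, 8.9 eV.

Then the energies, with the convention stated once: what follows is electronic energy at M06-2X/def2-TZVP on geometries from B3LYP-D3(BJ)/def2-SVP in the gas phase wherever nothing else is named, with each barrier counted from the separated molecules. The calculation gives a 50.6 kcal/mol barrier in electronic energy above the separated molecules at M06-2X/def2-TZVP//B3LYP-D3(BJ)/def2-SVP in the gas phase. How does the choice of functional show up? The same saddle point gives a barrier in electronic energy above the separated molecules in the gas phase of 33.7 kcal/mol at B3LYP-D3(BJ)/def2-SVP, 49.2 kcal/mol at ωB97M-V/def2-TZVP and 50.6 kcal/mol at M06-2X/def2-TZVP. On what it costs to bend each partner into shape, the electronic distortion energy of partner A at B3LYP-D3(BJ)/def2-SVP in the gas phase, 8.2 kcal/mol, is smaller than that of partner B, 39.4 kcal/mol. Against that cost the calculation sets an electronic interaction energy of -13.8 kcal/mol between the two distorted partners at the transition state at B3LYP-D3(BJ)/def2-SVP in the gas phase.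

Verdicts, item by item. On the height of the barrier, the blind forecast of 38.0 kcal/mol for the barrier in electronic energy above the separated molecules at M06-2X/def2-TZVP//B3LYP-D3(BJ)/def2-SVP in the gas phase came out 12.6 kcal/mol too low. On the breaking bond, the blind forecast of 1.75 Å for O5-N7 at the transition state came out 0.21 Å too short. On the carbon-oxygen contact, the forecast of 2.00 Å for O5-C8 came out 0.22 Å too short. On the position along the path, the blind forecast that the transition state would be central holds: the transition state is central.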